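Which groups sit on the reacting atoms? You can read them off this drawing: `FC(F)(F)c1ccc([N:5]=[N+:8]=[N-:9])cc1.CC(=O)[C:4]#[CH:3]>>CC(=O)[c:4]1[n:9][n:8][n:5](-c2ccc(C(F)(F)F)cc2)[cH:3]1`. As drawn, from left to right, this step is a 1,3-dipolar cycloaddition of an azide to an alkyne. What is the azide here? It is an aryl azide: N5 is bonded to a carbon of a benzene ring, and the trifluoromethyl group stands para to that carbon. Along the azide chain, N8 carries a formal positive charge and N9 a formal negative charge. And the alkyne? It is a terminal alkyne and a ketone in one small molecule: C3 bears a hydrogen, and C4 bears the acetyl group, with the carbonyl carbon bonded directly to C4. Which bonds are new? Two bonds form: N5-C3 joins the aryl-bearing nitrogen to the hydrogen-bearing carbon, and N9-C4 joins the end nitrogen of the chain to the acetyl-bearing carbon. What about the bonds already there? C3-C4 is a triple bond in the alkyne and a ring bond in the product, and N5-N8 and N8-N9 are likewise ring bonds in the product. The product is a triazole, a five-membered ring that runs N5, N8, N9, C4, C3 and carries no formal charges. Where do you find the two substituents on it? They stand on ring atoms that are not bonded to each other, with C3 between them. One level serves throughout, B3LYP-D3(BJ)/def2-SVP, and the energies are electronic; the geometries are those optimised in the gas phase, and a solvent model enters by single-point energies on them; barriers are heights above the separated molecules. This step's barrier stands at 11.9 kcal/mol in the gas phase and at 12.8 kcal/mol in a conductor-like polarizable continuum model of acetonitrile, a shift of +0.9 kcal/mol with the change of medium. Across the 486 steps counted in this class, the barrier shifts by a median of +2.0 kcal/mol, in eight of ten steps by +1.0 kcal/mol to +3.1 kcal/mol; this step is one of the counted; it lies below that span. Turning to a further step of this class, add 2.0 kcal/mol to its barrier in the gas phase to estimate the one in the conductor-like model of acetonitrile, in most cases within 1.1 kcal/mol (so far does the span reach from its median); the margin is as wide as the shift scatters in the class and says nothing of a model's accuracy; more than half of the median shift is margin here (1.1 kcal/mol of 2.0 kcal/mol): the direction carries to a further step, the size much less so. This step's barrier by the rule is 11.9 kcal/mol plus 2.0 kcal/mol, which is 13.9 kcal/mol; the calculation in the conductor-like model of acetonitrile gives 12.8 kcal/mol; the two lie 1.1 kcal/mol apart, inside the margin; with nothing added the gap would be 0.9 kcal/mol: on this step the rule does worse than leaving the barrier as it is; a step past the span's end nearer the median may still be inside the margin, which goes by the longer side.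

How often such an estimate holds was counted on some computed cases of the class; for further cases it may hold less often.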